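`C[C:1]([N+](=O)[O-])=[CH2:3].Fc1c(F)c(F)c([C:7](=[O:10])[O:5][OH:9])c(F)c1F>>C[C@:1]1([N+](=O)[O-])[CH2:3][O:9]1.Fc1c(F)c(F)c([C:7]([OH:10])=[O:5])c(F)c1F`

`C[C:1]([N+](=O)[O-])=[CH2:3].Clc1ccc([C:7](=[O:10])[O:5][OH:9])cc1>>C[C@:1]1([N+](=O)[O-])[CH2:3][O:9]1.Clc1ccc([C:7]([OH:10])=[O:5])cc1`

Read from left to right, both reactions drawn here are of one class: each is an epoxidation of an alkene by a peracid (the Prilezhaev reaction).

The alkene and the peroxy acid unit stay the same in both the pentafluorophenyl member and the 4-chlorophenyl member. In the alkene, C1 carries a methyl group and a nitro group and is double-bonded to the methylene carbon C3. In the peracid, C7 bears the doubly bonded O10 and the singly bonded O5; O5 is joined to O9, and O9 carries H9. In both members, O9 is the oxygen delivered to the alkene: the C3-O9 and C1-O9 bonds form, and C3-C1 drops to a single bond. The O9-O5 bond breaks. The O9-H9 bond breaks as well, and H9 is taken up by O10 in the new H9-O10 bond. At the acid end, O5-C7 rises to a double bond and C7-O10 drops to a single bond. The one group that changes is the aryl ring on C7, an atom whose two bonds to oxygen both change in the drawing. In the pentafluorophenyl member, that ring has fluorine on all five free positions, two of them flanking the carbon attached to C7. In the 4-chlorophenyl member, it has a single chlorine opposite that carbon and four ring hydrogens. One product in each member is an epoxide, a ring of C1, C3 and O9 with the methyl and nitro groups on C1. The other is the carboxylic acid that carries the member's aryl ring on C7, with the former H9 now on O10.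

The zero of both barriers is the separated molecules; at 1.0 kcal/mol or less a gap counts as too close to call; the numbers compared are electronic energies in the gas phase; the geometries come from B3LYP-D3(BJ)/def2-SVP for both levels. For the pentafluorophenyl member the barrier at B3LYP-D3(BJ)/def2-SVP is 14.9 kcal/mol, for the 4-chlorophenyl member it is 16.1 kcal/mol; between the two lies a gap of 1.2 kcal/mol, the pentafluorophenyl member being the lower. The pentafluorophenyl member comes to a barrier of 16.2 kcal/mol at B3LYP-D3(BJ)/def2-TZVP, the 4-chlorophenyl member to one of 17.9 kcal/mol; the gap is 1.7 kcal/mol, and the lower barrier is the pentafluorophenyl member's. The pentafluorophenyl member's barrier moves by +1.3 kcal/mol from B3LYP-D3(BJ)/def2-SVP to B3LYP-D3(BJ)/def2-TZVP, the 4-chlorophenyl member's by +1.8 kcal/mol; the gap between the two, counted as the 4-chlorophenyl member's barrier less the pentafluorophenyl member's, changes from +1.2 kcal/mol to +1.7 kcal/mol, by 0.5 kcal/mol. Among 551 counted pairs that 404 reactions of the class form, a gap moves by 0.5 kcal/mol in the median where a barrier moves by 1.8 kcal/mol (sizes alone), and by 1.0 kcal/mol or less in eight pairs of ten; of the 390 pairs whose gap is called at B3LYP-D3(BJ)/def2-SVP, the order at B3LYP-D3(BJ)/def2-TZVP is the same in 355, the reverse in none and too close to call in 35; the count takes in this pair too. As for a further pair of this class, the gap at B3LYP-D3(BJ)/def2-SVP carries over to B3LYP-D3(BJ)/def2-TZVP as it is, within 1.0 kcal/mol in eight cases of ten; the barriers themselves move at least twice as far: 1.8 kcal/mol in the median against 0.5 kcal/mol; these numbers leave aside how near either level comes to the truth. For this pair the gap's move is 0.5 kcal/mol: within the 1.0 kcal/mol that covers eight cases of ten; the order of the two holds, with the pentafluorophenyl member the lower at B3LYP-D3(BJ)/def2-SVP as at B3LYP-D3(BJ)/def2-TZVP.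

How often such an estimate holds was counted on some computed cases of the class; for further cases it may hold less often.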